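As drawn in `C[C:8](=[O:2])[O:9][CH2:5][CH2:1]c1ccccn1>>C[C:8]([OH:2])=[O:9].c1ccc([CH:1]=[CH2:5])nc1`, a pyridine ring sits on C1, attached through the ring carbon next to the ring nitrogen, and a methyl group sits on C8. As drawn, from left to right, this step is an ester pyrolysis (syn elimination of an acid from a carboxylic or carbonic ester). The reactant `C[C:8](=[O:2])[O:9][CH2:5][CH2:1]c1ccccn1` is an acetate ester: C8 is its carbonyl carbon, doubly bonded to O2 and singly bonded to O9, and O9 links the acyl part to the methylene carbon C5. C5 is bonded to C1, and C1 bears H1, the hydrogen that ends up on oxygen. The product side holds two molecules: acetic acid `C[C:8](=[O:9])[OH:2]` and the pyridine with a vinyl group, `[CH2:5]=[CH:1]c1ccccn1`. One bond is new there: H1-O2 forms, and O2 is the hydroxyl oxygen of the acid. Two drawn bonds are gone: H1-C1 breaks, and C5-O9 breaks, the bond that held the acyl part to the carbon chain. C1-C5 rises to a double bond, the vinyl group of the product. In the acyl part, C8-O2 drops to a single bond and O9-C8 rises to a double bond, with O9 as the carbonyl oxygen of the acid. At the transition state, H1, C1, C5, O9, C8 and O2 form a ring of six atoms.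

Each reaction energy is the difference between the separate, relaxed molecules of the two sides: what the product side has, less what the reactant side has; in this class one molecule becomes two; geometries, harmonic frequencies and energies are all computed at B3LYP-D3(BJ)/def2-SVP in the gas phase; each species counts as an ideal gas at 1 atm, 298.15 K. This step's reaction energy is 17.9 kcal/mol in electronic energy and 3.9 kcal/mol in free energy: a correction of -14.0 kcal/mol. The entropy term alone comes to -11.5 kcal/mol: two molecules move and turn freely where one did, and what was vibration is now free motion; the remaining -2.5 kcal/mol of the correction comes from zero-point energy and thermal enthalpy. Across all classes, over 8,144 computed steps in which one molecule becomes two (none larger than 24 non-hydrogen atoms), the corrections have their median at -15.1 kcal/mol; -17.1 kcal/mol to -13.3 kcal/mol holds four in five; without a class to go by, the estimate is the electronic reaction energy less 15.1 kcal/mol, give or take 2.0 kcal/mol. The margin is too narrow for some kinds of splitting, though, which take off about 18 kcal/mol. Among 226 counted steps of this class the median correction is -14.9 kcal/mol; -15.9 kcal/mol to -14.0 kcal/mol holds four in five; this step lies at the upper end of that range. The reaction energy in free energy of a further step of this class is estimated by its electronic reaction energy less 14.9 kcal/mol, the margin being 1.0 kcal/mol (how far that range reaches from its median); such a margin covers the correction alone and says nothing of how accurate either reaction energy is. This step by the coarser rule: 2.8 kcal/mol, against 3.9 kcal/mol from the calculation, a gap of 1.1 kcal/mol, inside that rule's margin of 2.0 kcal/mol. The class's rule on this step: 17.9 kcal/mol less 14.9 kcal/mol gives 3.0 kcal/mol, 0.9 kcal/mol from the computed 3.9 kcal/mol, inside the class's margin of 1.0 kcal/mol; on this step the class's rule is the closer of the two.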